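In `CC(=O)[CH:9]=[N+:4]=[N-:5].C[C:8](C)=[N:6]C(F)(F)F>>CC(=O)[C@@H:9]1[N:4]=[N:5][N:6](C(F)(F)F)[C:8]1(C)C`, an acetyl group and a hydrogen sit on C9, two methyl groups sit on C8, and a trifluoromethyl group sits on N6. The step drawn here, read from left to right, is a 1,3-dipolar cycloaddition of a diazo compound to an imine. The left side holds two molecules. In the diazo compound, C9 is doubly bonded to N4, which carries a formal positive charge, and the terminal N5 carries a formal negative charge. In the imine, C8 is doubly bonded to N6, and C8 bears no hydrogen. The right side holds one molecule, a five-membered ring of two carbons and three nitrogens, closed in the sequence C9, N4, N5, N6, C8. Two bonds form: C9-C8 joins the two carbon ends, and N5-N6 joins the terminal nitrogen of the diazo unit to the imine nitrogen. C9-N4 drops to a single bond, and C8-N6 drops to a single bond. The formal charges on N4 and N5 are gone in the product. C9 bears four different groups in the ring and is drawn as a stereocentre of one configuration. One set of geometries, optimised at B3LYP-D3(BJ)/def2-SVP, serves both levels; the energies are electronic, in the gas phase; reaction energies are differences between the separate, relaxed molecules of the two sides. At B3LYP-D3(BJ)/def2-SVP this step's reaction energy is -13.9 kcal/mol; at B3LYP-D3(BJ)/def2-TZVP it is -4.6 kcal/mol: a shift of +9.3 kcal/mol. For this class (68 counted steps), the median shift is +6.8 kcal/mol, with eight of ten between +5.6 kcal/mol and +8.4 kcal/mol; this step, one of those counted, lies over that span. For a further step of this class, the reaction energy at B3LYP-D3(BJ)/def2-TZVP is estimated as the one at B3LYP-D3(BJ)/def2-SVP plus 6.8 kcal/mol, give or take 1.6 kcal/mol (how far that span reaches from its median); it is the shift's spread that the margin measures: how near either level comes to the true value is another matter. Worked on this step, -13.9 kcal/mol plus 6.8 kcal/mol makes -7.1 kcal/mol; the calculation at B3LYP-D3(BJ)/def2-TZVP has -4.6 kcal/mol, 2.5 kcal/mol away, outside the margin. This step's reaction energy is better taken from ωB97M-V/def2-TZVP, which on the same geometries gives -16.2 kcal/mol.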